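A forecaster who sees only the structures would ask at the outset which atoms must end up bonded to which. The reaction as drawn is `FC(F)[C:8]([CH:4]=[C:2]=[O:1])=[O:10].[CH2:9]=[O:6]>>FC(F)[C:8]1=[CH:4][C:2](=[O:1])[O:6][CH2:9][O:10]1`. As drawn, from left to right, this step is a [4+2] cycloaddition of an alpha-oxoketene with a carbonyl compound to a 1,3-dioxin-4-one. Partner A is `[O:1]=[C:2]=[CH:4][C:8](=[O:10])C(F)F`, which bears O1, C2, C4, C8 and O10, and partner B is `[CH2:9]=[O:6]`, which bears O6 and C9. In partner A the chain runs from O10 over C8 and C4 to C2, and C2 also carries O1. The product is a ring of six atoms with a difluoromethyl group on it. The ring runs through O10, C8, C4, C2, O6 and C9 in turn, and the difluoromethyl group stands on C8. Two bonds form, O10-C9 and C2-O6. C8-C4 rises to a double bond, and O10-C8, C4-C2 and C9-O6 each drop to a single bond. In the product C9 stands between the two ring oxygens O6 and O10, and C2 is bonded to O1, C4 and O6.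

The forecaster reasoned that the central ketene carbon C2 would be an electrophilic site. The forecaster argued that the fluorines would pull electron density out of the whole conjugated system and make that site more electrophilic still. The oxygen O6 should be the nucleophilic end of partner B. From this the first and dominant contact should be O6 approaching C2, and that bond should be short at the transition state. The other bond should pair the less nucleophilic O10 with C9, and C9 should become a good electrophile only once O6 had begun to donate into the ketene. That bond was expected to trail and to stay long, closer to a weak contact than to a real bond. The forecaster reasoned that the small size of partner B and the pull of the fluorines would keep the barrier down. A barrier should remain all the same, because six atoms would have to organise into a ring. The forecaster concluded that C2-O6 formed in good part beside O10-C9 hardly begun would make the transition state central.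

The energies come next, and energies are given in electronic energy at ωB97M-V/def2-TZVP//B3LYP-D3(BJ)/def2-SVP in the gas phase, unless something else is named, and a barrier is counted from the complex of the two partners. The calculation finds a 7.4 kcal/mol barrier in electronic energy above the complex of the two partners at ωB97M-V/def2-TZVP//B3LYP-D3(BJ)/def2-SVP in the gas phase. The blind forecast of 11.0 kcal/mol for the barrier in electronic energy above the complex of the two partners at ωB97M-V/def2-TZVP//B3LYP-D3(BJ)/def2-SVP in the gas phase was 3.6 kcal/mol too high. The step as a whole comes to a -28.6 kcal/mol reaction energy in electronic energy between the minima at the two ends of the path at ωB97M-V/def2-TZVP//B3LYP-D3(BJ)/def2-SVP in the gas phase.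

The barrier can then be looked at partner by partner. Reshaping the two partners carries a cost, and the electronic distortion energy of partner A at B3LYP-D3(BJ)/def2-SVP in the gas phase, 10.3 kcal/mol, is larger than that of partner B, 1.1 kcal/mol. Opposite that cost stands an electronic interaction energy of -14.0 kcal/mol between the two distorted partners at the transition state at B3LYP-D3(BJ)/def2-SVP in the gas phase.

The frontier orbitals offer two pairings across the partners. Partner A brings the HOMO of partner A at -7.7 eV at B3LYP-D3(BJ)/def2-SVP and the LUMO of partner A at -2.1 eV at B3LYP-D3(BJ)/def2-SVP. Partner B brings the HOMO of partner B at -7.4 eV at B3LYP-D3(BJ)/def2-SVP and the LUMO of partner B at -1.3 eV at B3LYP-D3(BJ)/def2-SVP. Of the two pairings, the gap from the HOMO of partner A to the LUMO of partner B at B3LYP-D3(BJ)/def2-SVP, 6.4 eV, is larger than the gap from the HOMO of partner B to the LUMO of partner A at B3LYP-D3(BJ)/def2-SVP, 5.3 eV.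

For what follows, bond orders are Wiberg bond orders in the IAO basis and charges are IAO charges, at B3LYP-D3(BJ)/def2-SVP. Charge passes between the partners on the way to the saddle point: partner A has taken up 0.03 e of charge at the transition state, and partner B has given up 0.03 e of charge at the transition state.

The geometry of the saddle point is the next question. The optimised structure has O10-C9 measuring 2.21 Å at the transition state, set against O10-C9 measuring 1.42 Å at the product end of the path. The blind forecast of 2.40 Å for O10-C9 at the transition state was 0.19 Å too long. At the ketene carbon the same structure has C2-O6 measuring 2.12 Å, set against C2-O6 measuring 1.38 Å at the product end of the path. The blind forecast of 1.85 Å for C2-O6 at the transition state was 0.27 Å too short.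

Bond orders then say how far each bond has come. The two forming bonds show an O10-C9 bond order of 0.16 and a C2-O6 bond order of 0.19. O10-C9 has made 15% of its change in bond order, and C2-O6 has made 18% of its change in bond order. The two forming bonds have made 17% of their change in bond order on average. Along the chain of partner A the saddle point has a C8-C4 bond order of 1.21, an O10-C8 bond order of 1.66 and a C4-C2 bond order of 1.45. The two remaining bonds on the list stand at a C9-O6 bond order of 1.77 and an O1-C2 bond order of 2.09. The timing of the two forming bonds comes out as a synchronicity of 0.90 at the transition state. On the place of the saddle point along the path, the blind forecast that the transition state would be central does not hold: the transition state is early.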